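Look at the groups on the reacting atoms as you read this reaction: `[CH:8]#[N+:1][NH-:6].CN(c1ccccc1)[C:9]#[N:4]>>CN(c1ccccc1)[c:9]1[nH:6][n:1][cH:8][n:4]1`. As drawn, from left to right, this step is a 1,3-dipolar cycloaddition of a nitrile imine to a cyano group. What do you have on the left? One molecule is a chain of three atoms, C8, N1 and N6. C8 carries one hydrogen and a triple bond to N1, N1 bears the formal positive charge, and N6 bears one hydrogen and the formal negative charge. The other molecule has its cyano group, C9 triple-bonded to N4, on an amine nitrogen that also bears a methyl group and a phenyl ring. Which atoms meet? Two bonds form: C8-N4 joins the carbon end of the chain to the cyano nitrogen, and N6-C9 joins the nitrogen end of the chain to the cyano carbon. And the triple bonds? C8-N1 and N4-C9, both drawn triple in the reactants, are drawn as ring bonds in the product. What do you get on the right? You get a ring of five atoms: three nitrogens and two carbons. All barriers rest on electronic energies from B3LYP-D3(BJ)/def2-SVP; a solvent model enters by single points alone, on the geometries optimised in the gas phase; every barrier is taken from the separated molecules. The barrier of this step is 6.7 kcal/mol in the gas phase, 9.2 kcal/mol in a conductor-like polarizable continuum model of toluene; the shift with the change of medium is +2.5 kcal/mol. Across the 48 steps counted in this class, the shift of the barrier has +2.1 kcal/mol as its median and +1.2 kcal/mol to +2.6 kcal/mol as the span of eight in ten; this step is one of the counted; it lies within that span. Where a further step of this class comes in, the barrier in the gas phase plus 2.1 kcal/mol serves as the estimate of the one in the conductor-like model of toluene; the margin that goes with the estimate is 0.9 kcal/mol (so far does the span reach from its median); no error of a continuum model is in that margin, only the spread of the shift. With this step's own numbers the rule reads 6.7 kcal/mol plus 2.1 kcal/mol, or 8.8 kcal/mol; computed in the conductor-like model of toluene, the barrier is 9.2 kcal/mol; the two lie 0.4 kcal/mol apart, inside the margin; had nothing been added, 2.5 kcal/mol would lie between the two.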